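Take the drawing as it stands: `C[C:5]1=[CH:7]C[CH:4]=[CH:8]1.c1coc([CH:1]=[O:2])n1>>C[C:5]1=[CH:8][C@H:4]2C[C@@H:7]1[O:2][C@H:1]2c1ncco1`. What sits on or next to the reacting atoms? C5 carries the methyl group and stands right beside C7, which bears one hydrogen and is also bonded to the ring methylene. C4 bears one hydrogen too, and its neighbours are that same methylene and C8. In the other molecule, C1 is the aldehyde carbon. It carries one hydrogen and a five-membered ring holding one oxygen and one nitrogen, attached at the ring carbon between those two atoms. O2 is the aldehyde oxygen, bonded to C1 alone.

The step drawn here, read from left to right, is a hetero-Diels-Alder reaction of a diene with a heterodienophile.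

What must change? Two bonds form, C4-C1 and C7-O2. C1-O2 drops to a single bond, as do C5-C7 and C4-C8, while C8-C5 rises to a double bond. In the product, the old methylene bridges C4 and C7.

Where do the energies of this step come from? The saddle point and the minima on both sides were optimised at B3LYP-D3(BJ)/def2-SVP, and at that saddle point the reacting atoms form a ring of six atoms, in an endo transition state. Every other level is a single point on those geometries. A careful reader has to ask two things of any barrier quoted for this step. What does a change of level do to it, and how high does it stand at each level?

Unless something else is named, an energy here is an electronic energy at B3LYP-D3(BJ)/def2-SVP in the gas phase and a barrier is counted from the separated molecules.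

What happens on leaving the level of the geometry? With B3LYP-D3(BJ)/def2-SVP as the reference, M06-2X/def2-TZVP//B3LYP-D3(BJ)/def2-SVP gives a barrier, counted from the separated molecules, that is 3.7 kcal/mol higher, in electronic energy in the gas phase. And the next single point on the same saddle point? With B3LYP-D3(BJ)/def2-SVP as the reference, ωB97M-V/def2-TZVP//B3LYP-D3(BJ)/def2-SVP gives a barrier, counted from the separated molecules, that is 2.8 kcal/mol higher, in electronic energy in the gas phase. The third single point remains to be asked about. With B3LYP-D3(BJ)/def2-SVP as the reference, ωB97X-D/def2-SVP//B3LYP-D3(BJ)/def2-SVP gives a barrier, counted from the separated molecules, that is 2.2 kcal/mol higher, in electronic energy in the gas phase.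

Shifts alone leave the heights themselves open. How high is the barrier at each level? Level after level on the same structures (the saddle point and the minima on both sides, from B3LYP-D3(BJ)/def2-SVP), the barrier in electronic energy above the separated molecules in the gas phase reads 13.6 kcal/mol at B3LYP-D3(BJ)/def2-SVP, 17.3 kcal/mol at M06-2X/def2-TZVP, 16.4 kcal/mol at ωB97M-V/def2-TZVP and 15.8 kcal/mol at ωB97X-D/def2-SVP.

One question is left: how much energy separates the two sides of the step, at each level? This count concerns the minima alone. The calculation finds a reaction energy of -10.3 kcal/mol at B3LYP-D3(BJ)/def2-SVP in the gas phase, in electronic energy, between the separate, relaxed molecules of the two sides. Next comes a reaction energy of -12.4 kcal/mol at M06-2X/def2-TZVP//B3LYP-D3(BJ)/def2-SVP in the gas phase, in electronic energy, between the separate, relaxed molecules of the two sides. The following single point yields a reaction energy of -13.9 kcal/mol at ωB97M-V/def2-TZVP//B3LYP-D3(BJ)/def2-SVP in the gas phase, in electronic energy, between the separate, relaxed molecules of the two sides. The remaining one gives a reaction energy of -15.9 kcal/mol at ωB97X-D/def2-SVP//B3LYP-D3(BJ)/def2-SVP in the gas phase, in electronic energy, between the separate, relaxed molecules of the two sides.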